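`C[CH:7]=[N+:4]=[N-:5].Fc1cc(F)cc(C[C:3]#[CH:9])c1>>C[C@@H:7]1[N:4]=[N:5][CH:9]=[C:3]1Cc1cc(F)cc(F)c1`

`C[CH:7]=[N+:4]=[N-:5].CN(C)C(=O)C[C:3]#[CH:9]>>CN(C)C(=O)C[C:3]1=[CH:9][N:5]=[N:4][C@H:7]1C`

Read from left to right, both reactions drawn here are of one class: each is a 1,3-dipolar cycloaddition of a diazo compound to an alkyne.

The same diazo compound goes into the 3,5-difluorophenyl member and the dimethylcarbamoyl member: a chain of C7, N4 and N5, with C7 carrying a methyl group and one hydrogen, and N5 at the open end. The partner in each member is a terminal alkyne, with C9 as the end carbon carrying its hydrogen and C3 as the inner carbon carrying a methylene group. The two molecules join through both ends of the diazo chain: C7-C3 forms and N5-C9 forms. No bond breaks. C7-N4 drops to a single bond, and the C3-C9 triple bond becomes a double bond.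

The one group that is changed hangs on that methylene, one atom away from C3, and it sits on no atom that gains a bond. In the 3,5-difluorophenyl member the methylene carries a benzene ring with two fluorines, both meta to the methylene. In the dimethylcarbamoyl member it carries a carbonyl carbon whose nitrogen bears two methyl groups.

Each product is a five-membered ring of C7, N4, N5, C9 and C3, with a double bond between N4 and N5 and another between C9 and C3. C7 is a ring stereocentre with its methyl group and hydrogen, and the methylene with its group stands on C3.

Both kinds of energy rest on the geometries computed at B3LYP-D3(BJ)/def2-SVP, and the harmonic frequencies are computed there too; gaps of 1.0 kcal/mol or less are left uncalled; the barriers are told at B3LYP-D3(BJ)/def2-SVP, in the gas phase, all of them; the two barriers have one kind of zero: the separated molecules; for the free energies every molecule counts as an ideal gas at 1 atm and 298.15 K; at the saddle point the two molecules move as one: of two molecules' translation and rotation only one molecule's is left, and the free energy counts that loss where the electronic energy does not.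

The 3,5-difluorophenyl member comes to a barrier of 10.6 kcal/mol in electronic energy, the dimethylcarbamoyl member to one of 8.0 kcal/mol: the two lie 2.6 kcal/mol apart, and the dimethylcarbamoyl member has the lower barrier.

The barriers in free energy are 24.7 kcal/mol for the 3,5-difluorophenyl member and 22.5 kcal/mol for the dimethylcarbamoyl member; the dimethylcarbamoyl member's is the lower by 2.2 kcal/mol.

From electronic energy to free energy the 3,5-difluorophenyl member's barrier moves by +14.1 kcal/mol and the dimethylcarbamoyl member's by +14.5 kcal/mol; the gap, the dimethylcarbamoyl member's barrier less the 3,5-difluorophenyl member's, goes from -2.6 kcal/mol to -2.2 kcal/mol: a move of 0.4 kcal/mol.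

Taking the counted pairs of the class together, 327 pairs of 313 reactions, barriers move by 12.8 kcal/mol in the median, gaps by 0.6 kcal/mol, each taken without its sign; in eight of ten pairs the gap moves by 1.1 kcal/mol at most; the order that is called in electronic energy, in 226 pairs, stands in free energy in 196, is turned round in none and is too close to call in 30; this pair is one of those counted.

When a further pair of the class is taken up, the estimate of the gap in free energy is the gap in electronic energy, to within 1.1 kcal/mol in eight cases of ten; the barriers themselves move at least twice as far: 12.8 kcal/mol in the median against 0.6 kcal/mol; the 1.1 kcal/mol comes from the spread of the gaps' moves and holds nothing of the error of the harmonic treatment.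

This pair's own move of the gap, 0.4 kcal/mol, lies within the 1.1 kcal/mol of eight in ten; and the order stands: the lower barrier is the dimethylcarbamoyl member's in electronic energy and in free energy.

How often such an estimate holds was counted on some computed cases of the class; for further cases it may hold less often.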